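Start with the groups around the reacting atoms in `O=C(C[CH2:4][N+:9]#[C-:3])C(F)(F)F>>O=C(C[CH2:4][C:3]#[N:9])C(F)(F)F`. On the left, C4 is a methylene carbon with two hydrogens, bonded to N9 of the isocyanide group and to a second methylene carbon. That second methylene carbon links C4 to the ketone carbon, and the ketone carbon bears the trifluoromethyl group. As drawn, from left to right, this step is a rearrangement of an isocyanide to a nitrile.

The starting material is an open chain of four carbons, counted from the trifluoromethyl carbon to C4, with N9 and C3 at its end. N9 is bonded to C4 and to C3, and the drawing puts a formal plus charge on N9 and a formal minus charge on C3. C3 is the terminal atom: its one neighbour is N9, through a triple bond, and it carries no hydrogen.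

Two bonds change, and both are at C4. C4-N9 breaks and C4-C3 forms. C4 keeps its two hydrogens and its bond to the neighbouring methylene carbon. The ketone group and the trifluoromethyl group are drawn alike on both sides of the arrow, and every hydrogen stays on its carbon. Both sides have the same atoms in one molecule, joined differently at the end of the chain.

What is new in the product is the bond from C4 to C3. C3 now stands between C4 and N9, N9 is the terminal atom, the triple bond still joins these two atoms, and both are drawn neutral.

B3LYP-D3(BJ)/def2-SVP, gas phase, for energies, geometries and harmonic frequencies alike; in this class one molecule passes through the saddle point, and both barriers count from the reactant at its lowest located minimum. Vibrations keep half a quantum each even at absolute zero: the zero-point energy; its change on the way to the saddle point goes into the barrier. 43.9 kcal/mol in electronic energy, 42.1 kcal/mol with zero-point energy: a correction of -1.8 kcal/mol. 192 reactions of the class are counted: their median correction is -1.6 kcal/mol, and four of five run from -1.8 kcal/mol to -1.6 kcal/mol. What to try on a further reaction of the class: take off 1.6 kcal/mol, allow a margin of 0.2 kcal/mol; at least four cases in five stayed inside that. What the median correction gives here, 42.3 kcal/mol, misses the computed 42.1 kcal/mol by 0.2 kcal/mol: inside the margin.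

How often such an estimate holds was counted on some computed cases of the class; for further cases it may hold less often.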